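In `CC(=O)[C:9]([C:2](C)=[O:5])=[C:7]=[O:8].C[C:10](C(F)(F)F)=[O:4]>>CC(=O)[C:9]1=[C:2](C)[O:5][C@:10](C)(C(F)(F)F)[O:4][C:7]1=[O:8]`, C9 carries two acetyl groups beside the ketene carbon C7, and O5 belongs to one of those acetyl groups. The ketone carbon C10 carries a methyl group and a trifluoromethyl group, and O4 is its carbonyl oxygen. As drawn, from left to right, this step is a [4+2] cycloaddition of an alpha-oxoketene with a carbonyl compound to a 1,3-dioxin-4-one. Two bonds form, O5-C10 and C7-O4, and close a six-membered ring through C9, C2, O5, C10, O4 and C7. C2-C9 rises to a double bond, while O5-C2, C9-C7 and C10-O4 each drop to a single bond.

From the structures, the ketene carbon C7 should be strongly electrophilic, and O5 should be nucleophilic. The forecaster expected the trifluoromethyl group to make C10 unusually electrophilic, so O5-C10 should form readily. From these matched partners the forecaster inferred an easy addition. The forecaster reasoned that a ketene and a ketone carbonyl would give way to two single carbon-oxygen bonds and a conjugated ester carbonyl with a clear release of energy. The trifluoromethyl ketone should add with extra gain, since its carbonyl was thought to be destabilized.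

What follows is electronic energy at ωB97M-V/def2-TZVP on geometries from B3LYP-D3(BJ)/def2-SVP in the gas phase wherever nothing else is named, with each barrier counted from the separated molecules. The calculation finds a barrier in electronic energy above the separated molecules at ωB97M-V/def2-TZVP//B3LYP-D3(BJ)/def2-SVP in the gas phase that comes to 4.5 kcal/mol. The blind forecast of 12.0 kcal/mol for the barrier in electronic energy above the separated molecules at ωB97M-V/def2-TZVP//B3LYP-D3(BJ)/def2-SVP in the gas phase was 7.5 kcal/mol too high.

The saddle point can be quoted in other kinds of energy. The next rung of the ladder is a barrier in electronic energy with zero-point energy above the separated molecules at ωB97M-V/def2-TZVP//B3LYP-D3(BJ)/def2-SVP in the gas phase that comes to 6.3 kcal/mol. Beyond it stands a barrier in enthalpy above the separated molecules at ωB97M-V/def2-TZVP//B3LYP-D3(BJ)/def2-SVP in the gas phase that comes to 5.4 kcal/mol. The quantity that enters a rate expression is the difference between the saddle point and the separated molecules in a chosen standard state, with the thermal terms included. The harmonic treatment yields a barrier in free energy (harmonic, 1 atm) above the separated molecules at ωB97M-V/def2-TZVP//B3LYP-D3(BJ)/def2-SVP in the gas phase that comes to 20.9 kcal/mol. A new treatment of the low modes yields a barrier in free energy (low modes after Grimme, 1 atm) above the separated molecules at ωB97M-V/def2-TZVP//B3LYP-D3(BJ)/def2-SVP in the gas phase that comes to 21.3 kcal/mol. With the standard state changed, the harmonic treatment gives a barrier in free energy (harmonic, 1 M) above the separated molecules at ωB97M-V/def2-TZVP//B3LYP-D3(BJ)/def2-SVP in the gas phase that comes to 19.0 kcal/mol. The same change in the low-mode treatment gives a barrier in free energy (low modes after Grimme, 1 M) above the separated molecules at ωB97M-V/def2-TZVP//B3LYP-D3(BJ)/def2-SVP in the gas phase that comes to 19.4 kcal/mol.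

The step leads to the dioxinone ring. The path ends with a reaction energy in electronic energy between the minima at the two ends of the path at ωB97M-V/def2-TZVP//B3LYP-D3(BJ)/def2-SVP in the gas phase that comes to -21.7 kcal/mol. The geometry method gives a reaction energy in electronic energy between the minima at the two ends of the path at B3LYP-D3(BJ)/def2-SVP in the gas phase that comes to -22.3 kcal/mol. The two sides show a reaction energy in electronic energy between the separate, relaxed molecules of the two sides at ωB97M-V/def2-TZVP//B3LYP-D3(BJ)/def2-SVP in the gas phase that comes to -28.8 kcal/mol. The blind forecast of -18.0 kcal/mol for the reaction energy in electronic energy between the separate, relaxed molecules of the two sides at ωB97M-V/def2-TZVP//B3LYP-D3(BJ)/def2-SVP in the gas phase was 10.8 kcal/mol too high.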